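At the saddle point of `N#C[C@H:4]([O:1][CH:9]=[CH2:5])[CH:7]=[CH2:6]>>N#C/[CH:4]=[CH:7]\[CH2:6][CH2:5][CH:9]=[O:1]`, the reacting atoms form a ring of six: O1, C4, C7, C6, C5 and C9. This ring is a chair. As drawn, from left to right, this step is a Claisen-type [3,3]-sigmatropic rearrangement of an allyl vinyl or allyl aryl ether, sulfide or amine. In the reactant, O1 links C4, which bears the cyano group, to C9, the inner carbon of a vinyl group. C4 also carries a second vinyl group through C7. The outer carbons of the two vinyl groups are C5 and C6, and they stand unbonded at the two ends of the chain. Reading the two drawn structures, C5-C6 forms and O1-C4 breaks. C9-O1 rises to a double bond, and so does C4-C7, while C5-C9 and C7-C6 each drop to a single bond.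

The saddle point and the minima on both sides were optimised at B3LYP-D3(BJ)/def2-SVP in the gas phase. Every other level here is a single point on those geometries. What is the barrier, what is the reaction energy, and by how much does each differ from one level to the next? What follows is electronic energy at B3LYP-D3(BJ)/def2-SVP in the gas phase, with each barrier counted from the reactant at its lowest located minimum, wherever nothing else is named. For this step the calculation gives a 21.7 kcal/mol barrier in electronic energy above the reactant at its lowest located minimum at B3LYP-D3(BJ)/def2-SVP in the gas phase. The step as a whole comes with a reaction energy that comes to -28.1 kcal/mol in electronic energy between the reactant and the product, each at its lowest located minimum at B3LYP-D3(BJ)/def2-SVP in the gas phase.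

What number comes from a change of basis set? The first single point exchanges the basis set and yields a 19.8 kcal/mol barrier in electronic energy above the reactant at its lowest located minimum at B3LYP-D3(BJ)/6-31G(d)//B3LYP-D3(BJ)/def2-SVP in the gas phase. For the step as a whole it yields a reaction energy that comes to -29.0 kcal/mol in electronic energy between the reactant and the product, each at its lowest located minimum at B3LYP-D3(BJ)/6-31G(d)//B3LYP-D3(BJ)/def2-SVP in the gas phase. With B3LYP-D3(BJ)/def2-SVP as the reference, B3LYP-D3(BJ)/6-31G(d)//B3LYP-D3(BJ)/def2-SVP gives a barrier, counted from the reactant at its lowest located minimum, that is 1.9 kcal/mol lower, in electronic energy in the gas phase.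

Which barrier does a second density functional give, with the basis set of the geometry's own level? The answer is a 24.5 kcal/mol barrier in electronic energy above the reactant at its lowest located minimum at PBE0-D3(BJ)/def2-SVP//B3LYP-D3(BJ)/def2-SVP in the gas phase. Beside it stands a reaction energy that comes to -29.7 kcal/mol in electronic energy between the reactant and the product, each at its lowest located minimum at PBE0-D3(BJ)/def2-SVP//B3LYP-D3(BJ)/def2-SVP in the gas phase. With B3LYP-D3(BJ)/def2-SVP as the reference, PBE0-D3(BJ)/def2-SVP//B3LYP-D3(BJ)/def2-SVP gives a barrier, counted from the reactant at its lowest located minimum, that is 2.8 kcal/mol higher, in electronic energy in the gas phase.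

The remaining level differs from the geometry's own in density functional and in basis set. It yields a 27.8 kcal/mol barrier in electronic energy above the reactant at its lowest located minimum at M06-2X/6-311+G(d,p)//B3LYP-D3(BJ)/def2-SVP in the gas phase. For the step as a whole there is a reaction energy that comes to -26.2 kcal/mol in electronic energy between the reactant and the product, each at its lowest located minimum at M06-2X/6-311+G(d,p)//B3LYP-D3(BJ)/def2-SVP in the gas phase. With B3LYP-D3(BJ)/def2-SVP as the reference, M06-2X/6-311+G(d,p)//B3LYP-D3(BJ)/def2-SVP gives a barrier, counted from the reactant at its lowest located minimum, that is 6.1 kcal/mol higher, in electronic energy in the gas phase.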